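The bonds to be made and broken can be read from the labelled reaction: `C1CC1[N+:8](=[CH2:5])[O-:3].FC(F)(F)[N:2]=[CH2:7]>>FC(F)(F)[N:2]1[CH2:5][N:8](C2CC2)[O:3][CH2:7]1`. The step drawn here, read from left to right, is a 1,3-dipolar cycloaddition of a nitrone to an imine.

Two bonds have to be made, C5-N2 and O3-C7. In exchange, each molecule gives up a double bond: C5-N8 drops to a single bond, and N2-C7 drops to a single bond as well. The nitrone `C1CC1[N+:8](=[CH2:5])[O-:3]` has a methylene end at C5, doubly bonded to N8. N8 carries the formal positive charge and a cyclopropyl group, and O3, singly bonded to N8, carries the formal negative charge. The imine `FC(F)(F)[N:2]=[CH2:7]` has a methylene end at C7, doubly bonded to N2, and N2 bears the trifluoromethyl group. The nitrone's two ends are C5 and O3, with N8 between them, and the imine offers N2 and C7: C5 pairs with N2, and O3 pairs with C7. The product `FC(F)(F)[N:2]1[CH2:5][N:8](C2CC2)[O:3][CH2:7]1` holds a new ring, closed through these five atoms, and the two formal charges are gone. N2 now bears three single bonds, to C5, C7 and the trifluoromethyl group, and O3 now bears two, to N8 and C7.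

In this class two molecules meet at the saddle point; level, geometries and harmonic frequencies: B3LYP-D3(BJ)/def2-SVP; ideal gases, 298.15 K, 1 atm each; barriers count from the separated molecules. This step's numbers are for its exo transition state, which lies above the endo one. A free energy of activation holds more than the electronic barrier: the changes in zero-point energy and thermal enthalpy, and the entropy change times minus the temperature. This step's barrier goes from 2.8 kcal/mol in electronic energy to 17.8 kcal/mol in free energy: by +15.0 kcal/mol. By itself the entropy term is +13.6 kcal/mol: two molecules that moved freely are one unit at the saddle point, and that motion is now vibration. 64 steps counted for the class: a median correction of +15.0 kcal/mol, four in five between +14.4 kcal/mol and +15.8 kcal/mol; this step's correction lies inside that range. With 15.0 kcal/mol added, the electronic barrier met the barrier in free energy within 0.8 kcal/mol in at least four of five counted steps; the same serves for a further step of the class. Checked on this step itself: 17.8 kcal/mol from the rule, 17.8 kcal/mol from the calculation, a distance of 0.0 kcal/mol, inside the margin.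

How often such an estimate holds was counted on some computed cases of the class; for further cases it may hold less often.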